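The reactant `CCC[C@H:3]1[CH2:9][C:6](=O)[O:1]1` is a four-membered cyclic ester. A propyl chain sits on C3, the stereocentre of the ring; C9 is a methylene group; C6 bears the carbonyl oxygen, and O1 is the ring oxygen. The product side holds two molecules: `CCC[CH:3]=[CH2:9]`, a terminal alkene, and `O=[C:6]=[O:1]`, carbon dioxide. As drawn, from left to right, this step is a loss of carbon dioxide from a beta-lactone ([2+2] cycloreversion to an alkene). Two bonds of the ring break: C3-O1, the link from the ring oxygen to the carbon with the propyl chain, and C9-C6, the link from the methylene group to the carbonyl carbon. The two bonds that remain of the ring each rise to a double bond. C9-C3 becomes the double bond of the alkene, with C9 as its methylene end and the propyl chain on C3. O1-C6 becomes the second carbon-oxygen double bond of carbon dioxide, beside the one that C6 has in the reactant. C3 is a stereocentre on the reactant side alone.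

Throughout this class one molecule becomes two; for both reaction energies the reactant side's energy is taken off the product side's: a difference between the separate, relaxed molecules of the two sides; the geometries, the harmonic frequencies and the energies all come from one level, B3LYP-D3(BJ)/def2-SVP in the gas phase; 298.15 K, every species an ideal gas at 1 atm. This step has an electronic reaction energy of -6.9 kcal/mol; in free energy it stands at -20.8 kcal/mol: a correction of -13.9 kcal/mol. One molecule ends as two, so vibration has turned into free motion: the entropy term alone comes to -11.9 kcal/mol; beside the entropy term stands -2.0 kcal/mol of zero-point energy and thermal enthalpy. Leaving the class aside and counting all 8,144 computed steps in which one molecule becomes two, none larger than 24 non-hydrogen atoms, the median of the corrections is -15.1 kcal/mol and four in five fall between -17.1 kcal/mol and -13.3 kcal/mol; for a similar step of a class not counted here: take 15.1 kcal/mol off its electronic reaction energy; margin 2.0 kcal/mol. That margin comes from the steps counted, most of which lose a small molecule, and does not hold for every class: many steps that split a molecule take off about 18 kcal/mol. In this class by itself 172 steps are counted: a median correction of -13.4 kcal/mol, with four in five from -14.3 kcal/mol to -13.1 kcal/mol; the step told here stands inside that range. For a further step of the class: take 13.4 kcal/mol off its electronic reaction energy to obtain the one in free energy; margin 0.9 kcal/mol, as far as that range reaches from the median; neither margin says how accurate a reaction energy is at this level: each measures the spread of the correction. This step by the coarser rule: -22.0 kcal/mol, against -20.8 kcal/mol from the calculation, a gap of 1.2 kcal/mol, inside that rule's margin of 2.0 kcal/mol. With the class known, -6.9 kcal/mol less 13.4 kcal/mol comes to -20.3 kcal/mol, which leaves 0.5 kcal/mol to the computed -20.8 kcal/mol, inside the class's margin of 0.9 kcal/mol; here the class's rule comes nearer.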